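In `[H]/[N:2]=[CH:1]/[CH:3]=[C:5](\C)O.[CH4:7]>>C[C:5](O)(/[CH:3]=[CH:1]\[NH2:2])[CH3:7]`, C5 of the enol carries a hydroxyl group and a methyl group, C3 and C1 carry one hydrogen each, and N2 carries one hydrogen. The class of this step gathers steps that start from two molecules, drawn from a public data set and recomputed at one level, in each of which, as here, a carbon-carbon bond forms, a hydrogen-nitrogen bond forms, a carbon-hydrogen bond breaks, a carbon-carbon single bond becomes a double bond, a carbon-carbon double bond becomes a single bond and a carbon-nitrogen double bond becomes a single bond. In the steps of one class the same bonds change and the same ones share an atom; the members have at most 9 non-hydrogen atoms. The reacting atoms of the enol form a chain: N2 is double-bonded to C1, C1 is single-bonded to C3, and C3 is double-bonded to C5. The molecule is an imine at one end of this chain and an enol at the other. Its partner is methane, which offers the carbon C7 and one of its four hydrogens, H7. The C7-H7 bond breaks. The two atoms it held go to the two ends of the chain: C5-C7 forms at the enol end and N2-H7 forms at the imine end. Within the chain, N2-C1 drops to a single bond, C3-C1 rises to a double bond and C5-C3 drops to a single bond. At the saddle point, C5, C3, C1, N2, H7 and C7 form a ring of six atoms. In the product, C5 is a saturated carbon bearing two methyl groups and a hydroxyl group, N2 is an amino nitrogen with two hydrogens, and the new double bond between C3 and C1 holds C5 and N2 on the same side as drawn. One level throughout, B3LYP-D3(BJ)/def2-SVP, geometries and harmonic frequencies included; 298.15 K, ideal gases at 1 atm each; in this class two molecules meet at the saddle point; each barrier is taken from the separated molecules. A Gibbs free energy of activation adds to the electronic barrier the changes in zero-point energy, thermal enthalpy and, times minus the temperature, entropy. This step's barrier is 44.9 kcal/mol in electronic energy and 54.1 kcal/mol in free energy: a correction of +9.2 kcal/mol. Taken alone the entropy term amounts to +11.3 kcal/mol; joining two freely moving molecules into one unit at the saddle point trades translation and rotation for vibration. 48 of this class's steps give a median correction of +10.1 kcal/mol; their middle four fifths span +8.0 kcal/mol to +11.2 kcal/mol; the step told here lies inside that range. With 10.1 kcal/mol added, the electronic barrier met the barrier in free energy within 2.1 kcal/mol in at least four of five counted steps; the same serves for a further step of the class. Here: 44.9 kcal/mol plus 10.1 kcal/mol makes 55.0 kcal/mol, against 54.1 kcal/mol computed: 0.9 kcal/mol apart, inside the margin.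

How often such an estimate holds was counted on some computed cases of the class; for further cases it may hold less often.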